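As drawn in `[N-:4]=[N+:7]=[O:3].COC[C:5](C(=O)OC)=[CH2:8]>>COC[C@@:5]1(C(=O)OC)[O:3][N:7]=[N:4][CH2:8]1`, C5 carries an ester group and a methoxymethyl group, while C8 is a methylene end with two hydrogens. As drawn, from left to right, this step is a 1,3-dipolar cycloaddition of nitrous oxide to an alkene. Two molecules stand on the left. Nitrous oxide, `[N-:4]=[N+:7]=[O:3]`, is an open chain of three atoms, with N7 in the middle bearing the formal positive charge, N4 at one end bearing the formal negative charge, and O3 at the other end. The alkene, `[CH2:8]=[C:5](COC)C(=O)OC`, has its double bond between C5 and C8; its ester is a methyl ester, and its methoxymethyl group is joined to C5 through the methylene carbon. One molecule stands on the right, `COC[C@:5]1(C(=O)OC)[CH2:8][N:4]=[N:7][O:3]1`, a five-membered ring of O3, N7, N4, C8 and C5 that carries no formal charge. The new bonds are O3-C5 and N4-C8: oxygen ends up on the carbon with the two groups, and the terminal nitrogen on the methylene carbon. No bond is gone outright, but C5-C8 drops to a single bond, and O3-N7 drops to a single bond as well. In the product, C5 is a stereocentre, drawn as one configuration.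

Each reaction energy is taken between the separate, relaxed molecules of the two sides; electronic energies in the gas phase are used throughout; one set of geometries, optimised at B3LYP-D3(BJ)/def2-SVP, serves both levels. At B3LYP-D3(BJ)/def2-SVP this step's reaction energy is -6.1 kcal/mol; at ωB97M-V/def2-TZVP it is -10.7 kcal/mol, a shift of -4.6 kcal/mol. Over 152 counted steps of this class, the shift has its median at -5.0 kcal/mol; -6.2 kcal/mol to -3.9 kcal/mol holds eight of ten; among those counted, this step lies inside that span. On a further step of the class, the reaction energy at ωB97M-V/def2-TZVP is estimated as the one at B3LYP-D3(BJ)/def2-SVP less 5.0 kcal/mol, usually to within 1.2 kcal/mol, as far as that span reaches from the median; that margin is on the change of level alone. On this step: -6.1 kcal/mol less 5.0 kcal/mol gives -11.1 kcal/mol, where ωB97M-V/def2-TZVP gives -10.7 kcal/mol, a gap of 0.4 kcal/mol, inside the margin.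

How often such an estimate holds was counted on some computed cases of the class; for further cases it may hold less often.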